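A: What changes in this step, atom by atom, and what margin do I keep for a further step like it?

B: Start with the groups on the reacting atoms, which you can read straight from the drawing: `c1ccc([C:7]#[N+:9][CH2-:8])cc1.COCC[C:3]#[CH:4]>>COCC[C:3]1=[CH:4][CH2:8][N:9]=[C:7]1c1ccccc1`. The step drawn here, read from left to right, is a 1,3-dipolar cycloaddition of a nitrile ylide to an alkyne.

In the nitrile ylide `c1ccc([C:7]#[N+:9][CH2-:8])cc1`, C7 carries a phenyl ring and is triply bonded to N9, which bears a formal positive charge. N9 is also bonded to C8, a methylene carbon with a formal negative charge. The alkyne `COCC[C:3]#[CH:4]` is terminal: C4 bears one hydrogen, and C3 bears a chain of two methylene groups ending in a methoxy group.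

The product `COCC[C:3]1=[CH:4][CH2:8][N:9]=[C:7]1c1ccccc1` is a neutral molecule with a five-membered ring of four carbons and one nitrogen. Two bonds are new on the product side. C7-C3 forms, joining the carbon with the phenyl ring to the alkyne carbon with the chain. C8-C4 forms, joining the methylene carbon to the alkyne carbon with the hydrogen. The drawing shows no bond gone outright. C3-C4 drops to a double bond. The triple bond at N9 appears as a double bond to C7, and the formal charges on N9 and C8 are gone. In the product, the chain on C3 and the phenyl ring on C7 stand on neighbouring ring atoms.

One set of geometries, optimised at B3LYP-D3(BJ)/def2-SVP, serves both levels; a reaction energy is the difference between the separate, relaxed molecules of the two sides; electronic energies in the gas phase are used throughout. This step's reaction energy is -88.9 kcal/mol at M06-2X/def2-TZVP and -94.1 kcal/mol at ωB97M-V/def2-TZVP, a shift of -5.2 kcal/mol. For this class (296 counted steps), shifts run from -5.7 kcal/mol to -4.2 kcal/mol in eight cases of ten, with a median of -4.8 kcal/mol; this step, one of those counted, lies inside that span. For a further step of this class, its reaction energy at M06-2X/def2-TZVP less 4.8 kcal/mol stands for the one at ωB97M-V/def2-TZVP; 0.9 kcal/mol is the margin, that span's farthest reach from its median; it is the shift's spread that the margin measures: how near either level comes to the true value is another matter. On this step: -88.9 kcal/mol less 4.8 kcal/mol gives -93.7 kcal/mol; at ωB97M-V/def2-TZVP the calculation gives -94.1 kcal/mol, 0.4 kcal/mol away, inside the margin.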